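`C=[CH:2][N:6](C)[C:4](C)=O`

The ring of four reacting atoms at the saddle point of this step consists of C2, H2, C4 and N6, and it belongs to the reaction `C=[CH:2][N:6](C)[C:4](C)=O>>C=[C:2]=[N:6]C.C[CH:4]=O`. A carbon-hydrogen bond forms, a carbon-hydrogen bond breaks, a carbon-nitrogen bond breaks and a carbon-nitrogen single bond becomes a double bond: this pattern the step shares with the other members of its class, steps that start from one molecule, all from two public data sets, all recomputed at one level. The sorting looks at the changing bonds and at which of them share an atom, at nothing beyond in the molecule; the members hold up to 10 non-hydrogen atoms.

The reactant `C=[CH:2][N:6](C)[C:4](C)=O` is a tertiary amide. Its nitrogen, N6, carries three groups: a methyl group, an acetyl group whose carbonyl carbon is C4, and a vinyl group attached through C2. C2 bears the hydrogen H2 and is doubly bonded to a methylene end. C4 bears a methyl group and a doubly bonded oxygen besides its bond to N6. As drawn, the four reacting atoms form an open chain that runs from H2 through C2 and N6 to C4, and the two ends of that chain, H2 and C4, are the pair joined by the new bond. The C4-H2 bond forms, the C2-H2 bond breaks, the N6-C4 bond breaks, and N6-C2 rises to a double bond. One molecule gives two. In the ketenimine `C=[C:2]=[N:6]C`, C2 now bears no hydrogen and holds two double bonds, one to the methylene carbon and one to N6, while N6 bears the methyl group alone. In acetaldehyde, `C[CH:4]=O`, C4 now bears the former H2 as its aldehyde hydrogen.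

The two barriers told here count from the minimum at the reactant end of the path; in this class one molecule passes through the saddle point; all at B3LYP-D3(BJ)/def2-SVP, geometries and harmonic frequencies too, as an ideal gas at 298.15 K and 1 atm. To reach a free energy of activation the electronic barrier is corrected for zero-point energy, for thermal enthalpy and, through minus the temperature times its change, for entropy. This step has an electronic barrier of 94.8 kcal/mol; in free energy it stands at 89.0 kcal/mol: a correction of -5.8 kcal/mol. A lone molecule gives up neither its translation nor much of its rotation on the way up, so the entropy term stays small: -0.6 kcal/mol. 83 steps counted for the class: a median correction of -3.5 kcal/mol, four in five between -5.1 kcal/mol and -2.4 kcal/mol; this step's correction lies under that range. Taking 3.5 kcal/mol off the electronic barrier of each of these steps gave the one in free energy to within 1.6 kcal/mol in at least four cases in five: the margin to keep. On this step the rule predicts 91.3 kcal/mol, the calculation finds 89.0 kcal/mol, 2.3 kcal/mol away, outside the margin.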